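Look first at what sits on the reacting atoms. In `c1ccc([CH:3]=[N+:4]=[N-:9])cc1` the carbon C3 carries a phenyl group and one hydrogen, and it is joined to N4, with N9 at the end of the chain. In `CS[C:8]#[C:6]C` the alkyne carbon C8 carries a methylthio group and C6 carries a methyl group. What do the two make? The step as drawn is `c1ccc([CH:3]=[N+:4]=[N-:9])cc1.CS[C:8]#[C:6]C>>CS[C:8]1=[C:6](C)[C@H:3](c2ccccc2)[N:4]=[N:9]1`. As drawn, from left to right, this step is a 1,3-dipolar cycloaddition of a diazo compound to an alkyne. Two bonds form, C3-C6 and N9-C8. C3-N4 drops to a single bond, and C6-C8 drops from a triple to a double bond. The ring of the product has five atoms.

What would you predict from these structures alone? The forecaster reasoned that conjugation with the phenyl group would steady the diazo compound and slightly raise the barrier. The forecaster judged that both partners were electron-rich and that the orbital match would be moderate. It assumed that the alkyne would react a little sluggishly and that the methyl group on C6 would add a minor penalty. The forecaster reasoned that the reaction would release energy because two strong sigma bonds would replace two weaker pi bonds. It thought that losing the delocalisation of the diazo group and the phenyl conjugation would offset part of that gain.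

Now turn to the calculation. What follows is electronic energy at ωB97M-V/def2-TZVP on geometries from B3LYP-D3(BJ)/def2-SVP in the gas phase, with each barrier counted from the separated molecules, wherever nothing else is named. How high is the climb? The calculation finds a barrier that comes to 15.7 kcal/mol in electronic energy above the separated molecules at ωB97M-V/def2-TZVP//B3LYP-D3(BJ)/def2-SVP in the gas phase. The blind forecast of 19.0 kcal/mol for the barrier in electronic energy above the separated molecules at ωB97M-V/def2-TZVP//B3LYP-D3(BJ)/def2-SVP in the gas phase lies 3.3 kcal/mol over the calculated value.

From where is that counted? You have a second choice of zero. Move the zero and you get a barrier that comes to 20.9 kcal/mol in electronic energy above the complex of the two partners at ωB97M-V/def2-TZVP//B3LYP-D3(BJ)/def2-SVP in the gas phase. How far apart do the two zeros lie on the level of the geometries? Counted from the complex of the two partners the barrier in electronic energy at B3LYP-D3(BJ)/def2-SVP in the gas phase is 6.8 kcal/mol higher than counted from the separated molecules. Keep basis-set superposition in mind: with a double-zeta basis, partners that sit close use each other's basis functions, so the complex and the saddle point both come out a few kcal/mol too low relative to the separated molecules.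

Now keep the structures and change the method. Here they stand side by side: one set of structures, the saddle point and the minima on both sides as optimised at B3LYP-D3(BJ)/def2-SVP, gives a barrier in electronic energy above the separated molecules in the gas phase of 12.5 kcal/mol at B3LYP-D3(BJ)/def2-SVP, 19.4 kcal/mol at B3LYP/6-31G(d), 18.0 kcal/mol at M06-2X/def2-TZVP, 18.3 kcal/mol at ωB97X-D/def2-TZVP and 15.7 kcal/mol at ωB97M-V/def2-TZVP. Take the shifts one at a time. To begin, in electronic energy in the gas phase, the change from B3LYP-D3(BJ)/def2-SVP to B3LYP/6-31G(d)//B3LYP-D3(BJ)/def2-SVP raises the barrier, counted from the separated molecules, by 6.9 kcal/mol. Next, in electronic energy in the gas phase, the change from B3LYP-D3(BJ)/def2-SVP to M06-2X/def2-TZVP//B3LYP-D3(BJ)/def2-SVP raises the barrier, counted from the separated molecules, by 5.5 kcal/mol. Then, in electronic energy in the gas phase, the change from B3LYP-D3(BJ)/def2-SVP to ωB97X-D/def2-TZVP//B3LYP-D3(BJ)/def2-SVP raises the barrier, counted from the separated molecules, by 5.8 kcal/mol.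

Put a continuum around the molecules and ask what moves. To start, going from the gas phase to a conductor-like polarizable continuum model of acetonitrile at B3LYP-D3(BJ)/def2-SVP, in electronic energy, raises the barrier, counted from the separated molecules, by 1.1 kcal/mol. Beside that, going from the gas phase to the SMD (solvation model based on density) continuum model of acetonitrile at B3LYP-D3(BJ)/def2-SVP, in electronic energy, moves the barrier, counted from the separated molecules, by 1.0 kcal/mol: the two values count as about the same. Next, going from the gas phase to a conductor-like polarizable continuum model of toluene at B3LYP-D3(BJ)/def2-SVP, in electronic energy, moves the barrier, counted from the separated molecules, by 0.7 kcal/mol: the two values count as about the same. Finally, going from the gas phase to the SMD (solvation model based on density) continuum model of toluene at B3LYP-D3(BJ)/def2-SVP, in electronic energy, moves the barrier, counted from the separated molecules, by 0.9 kcal/mol: the two values count as about the same.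

Where does the step lead? The path ends with a -44.5 kcal/mol reaction energy in electronic energy between the minima at the two ends of the path at ωB97M-V/def2-TZVP//B3LYP-D3(BJ)/def2-SVP in the gas phase. Next comes a -38.8 kcal/mol reaction energy in electronic energy between the minima at the two ends of the path at B3LYP-D3(BJ)/def2-SVP in the gas phase. You also get a -53.2 kcal/mol reaction energy in electronic energy between the separate, relaxed molecules of the two sides at ωB97M-V/def2-TZVP//B3LYP-D3(BJ)/def2-SVP in the gas phase. The blind forecast of -42.0 kcal/mol for the reaction energy in electronic energy between the separate, relaxed molecules of the two sides at ωB97M-V/def2-TZVP//B3LYP-D3(BJ)/def2-SVP in the gas phase lies 11.2 kcal/mol over the calculated value.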